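How high is the barrier to this ring closure on gold? The answer starts from the drawing.

`[Au+:2]<-1(<-[C:4]2N(c3c(C)cc(cc3C)C)CCN2c2c(cc(cc2C)C)C)<-[C:3](c2ccc(Nc3ccc(Oc4ccc(cc4)Cl)cc3)nc2[NH2:5])#[C:1]1C>>[Au:2]([C:3]1=[C:1]([NH2+:5]c2c1ccc(Nc1ccc(Oc3ccc(cc3)Cl)cc1)n2)C)<-[C:4]1N(c2c(cc(cc2C)C)C)CCN1c1c(C)cc(C)cc1C`

The step is the closure of a five-membered ring by a neighbouring heteroatom on a gold-bound alkyne. Arrows in the drawing mark ligand atoms that lend electrons to the metal, and arrows from neighbouring carbons stand for one side-on hold. The source of both energies and geometries is OrbMol v2, which is a neural network potential. In the starting complex Au2 carries a dimesityl imidazolidinylidene carbene, and its side-on partner is the alkyne C3-C1, with a methyl group on C1 and a pyridine ring on C3. That ring bears the amino group N5 on the carbon next to the one bonded to C3, and an arylamino group further round. This is one step of the cycle, from a complex treated as formed. The end of the drawing holds the new ring fused to the pyridine ring, with two hydrogens on N5 and gold on C3. In the drawing C1-N5 forms, and Au2-C1 breaks.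

The forecaster had the drawing, the kind of step, the method and a note on the starting form, but no number. The forecaster took the carbene for a strong, saturated donor whose mesityl wings shielded gold, and so judged the bound alkyne only moderately electrophilic, though still activated by the cationic metal. It called N5 a poor nucleophile, its lone pair being delocalised into the pyridine ring, whose nitrogen withdrew further, while the remote arylamino group returned only part of that density. It also found the closure geometrically awkward, with N5 reaching C1 across a tight ring while the alkyne bent, and it counted that as added strain. On the other side, it credited the methyl on C1 with stabilising positive charge, and it let gold slip toward C3 to become a firm vinyl sigma bond. With no base to take up a proton, it saw the product as a tetravalent ammonium nitrogen unable to share electrons with the new ring, the aromatic pyrrole stabilisation not yet gained, and the new sigma bonds offsetting only part of this, so it judged the step uphill in the gas phase. An uphill step implied a late saddle point, and it therefore placed the barrier well above the reaction energy, with C1-N5 still stretched beyond its final length and Au2-C1 drawn out well past its initial value.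

Now the calculation. OrbMol v2 was fitted to ωB97M-V/def2-TZVPD; a small network trained at that level on like steps corrected the electronic energies. The system is a cation with one charge, taken without a counterion. The measure is gas-phase electronic energy, from the first minimum, save where noted. The profile holds a barrier that comes to 18.9 kcal/mol in electronic energy and 21.0 kcal/mol in electronic energy for the reverse step. The path started from one initial conformer. Counted from the start, the final form is 2.1 kcal/mol lower in electronic energy. The correction enters the electronic energy only, and the thermal terms are the potential's own. The free-energy profile holds a barrier of 20.5 kcal/mol in free energy (298 K, one atmosphere, low modes after Grimme). In free energy at 298 K, the end minus the start is 2.9 kcal/mol. The electronic energies hold no zero-point energy.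

The path itself runs through these distances and angles. C1-N5 is 2.24 Å in the transition state and 1.52 Å in the product form. Au2-C1 runs from 2.24 Å through 2.69 Å at the saddle point to 3.07 Å. Au2-C3 is 2.07 Å in the transition state, against 2.23 Å in the reactant form and 2.04 Å in the product form. C3-C1 runs from 1.23 Å through 1.27 Å in the transition state to 1.34 Å. The angle Au2-C3-C1 moves from 74° in the reactant form to 105° at the saddle point and to 129° in the product form.

The verdicts follow, energies first. On the barrier in electronic energy the forecaster gave 23.0 kcal/mol, which is 4.1 kcal/mol too high. The forecast of 12.0 kcal/mol for the end minus the start in electronic energy lay 14.1 kcal/mol too high. The saddle-point geometry comes last. The guess for C1-N5 at the saddle, 1.87 Å, proved 0.37 Å too short. The guess for Au2-C1 in the transition state, 2.75 Å, lay 0.06 Å too long.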